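Which bonds change in the step `C[C:6](=[CH2:2])[CH2:7][O:3][C:8](C(F)(F)F)=[NH:4]>>C[C:6]([CH2:2][NH:4][C:8](C(F)(F)F)=[O:3])=[CH2:7]`, and what barrier does it have? N4-C2 has to be made and O3-C7 has to be broken. As drawn, from left to right, this step is a [3,3]-sigmatropic rearrangement of an allylic imidate to an amide (the Overman type).

The reactant is an open chain with no ring as drawn and no formal charge. Its carbon-carbon double bond joins C6 to the terminal methylene carbon C2. C6 also bears a methyl group and the methylene carbon C7. C7 is bonded to O3, and O3 is bonded to C8. C8 bears the trifluoromethyl group and is doubly bonded to N4, which carries one hydrogen. Read along the chain, the reacting atoms run N4, C8, O3, C7, C6, C2, and the two ends of that chain, N4 and C2, are the atoms of the new bond.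

N4-C2 forms and O3-C7 breaks. Four further bonds change their order. C8-O3 rises to a double bond, and C7-C6 rises to a double bond. N4-C8 drops to a single bond, and C6-C2 drops to a single bond. In the product, an isomer of the reactant, C2 bears N4, C8 is a carbonyl carbon, and C7 is a terminal methylene carbon. The methyl group on C6 and the trifluoromethyl group on C8 stay in place, and the hydrogen on N4 stays there too. At the saddle point the reacting atoms form a ring of six atoms, in the shape of a chair.

Counted from the reactant at its lowest located minimum: electronic energies, gas phase, geometries from B3LYP-D3(BJ)/def2-SVP throughout. 32.8 kcal/mol at B3LYP-D3(BJ)/def2-SVP, 31.2 kcal/mol at B3LYP-D3(BJ)/def2-TZVP: this step's barrier moves by -1.6 kcal/mol between the two. The class's own record, 85 steps computed alike: a median move of -1.3 kcal/mol, eight of ten from -2.3 kcal/mol to -0.1 kcal/mol: this step lies inside that span. In eight of ten or more of these steps the class's median, added to the barrier at B3LYP-D3(BJ)/def2-SVP, gave the barrier at B3LYP-D3(BJ)/def2-TZVP to within 1.2 kcal/mol: on a next step of the class computed alike allow for that much. Held against this step: the sum, 31.5 kcal/mol, lies 0.3 kcal/mol from the barrier at B3LYP-D3(BJ)/def2-TZVP, 31.2 kcal/mol: inside the allowance.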